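The question is what happens to the cycloaddition of `C[C:3]#[N+:4][S-:5]` with `CO/[CH:8]=[CH:6]/C=O` when the group on C3 is changed from methyl to cyanomethyl, as in `N#CCC#[N+][S-]`.

As drawn, C3 bears the varied group, and in the cyanomethyl member the cyano group stands one carbon away from C3. C3 is joined to N4, and N4 to S5. In the partner, C8 bears the methoxy group and its neighbour C6 bears the aldehyde group. C3-C8 forms and S5-C6 forms, so a ring closes through C3, N4, S5, C6 and C8. C8-C6 drops to a single bond and C3-N4 drops to a double bond. The change therefore sits directly on an atom that gains a new bond, and the two reactions share everything else.

The forecaster reasoned that the filled orbital of the dipole should meet the empty orbital of the enal. The forecaster expected a methyl group to raise that filled orbital and tighten the interaction. It reasoned that the cyano group would pull the orbital down and weaken the interaction. The forecaster concluded that the methyl member would have the lower barrier and put a figure on the gap.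

Unless something else is named, an energy here is an electronic energy at ωB97M-V/def2-TZVP on geometries from B3LYP-D3(BJ)/def2-SVP in the gas phase, and a barrier is counted from the separated molecules. The blind forecast that the methyl member would have the lower barrier does not hold: the barrier in electronic energy above the separated molecules at ωB97M-V/def2-TZVP//B3LYP-D3(BJ)/def2-SVP in the gas phase for the methyl member, 11.4 kcal/mol, is higher than that for the cyanomethyl member, 7.9 kcal/mol. On the size of the gap, the blind forecast of 1.5 kcal/mol for the gap by which the methyl member would lie below the other, both barriers taken in electronic energy above the separated molecules at ωB97M-V/def2-TZVP//B3LYP-D3(BJ)/def2-SVP in the gas phase, came out 5.0 kcal/mol too large. In the calculation, the barrier in electronic energy above the separated molecules at ωB97M-V/def2-TZVP//B3LYP-D3(BJ)/def2-SVP in the gas phase of the methyl member lies 3.5 kcal/mol above that of the cyanomethyl member.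

Each transition state can now be read bond by bond. The change sits on C3, and the bond to ask about next is C3-C8. The optimised structures have C3-C8 at 2.10 Å at the transition state of the cyanomethyl member, beside C3-C8 at 2.07 Å at the transition state of the methyl member. The other new bond is S5-C6, at the sulfur end of the same molecule. S5-C6 at the transition state of the cyanomethyl member, 2.78 Å, is longer than that bond at the transition state of the methyl member, 2.73 Å.

Sulfur is also the atom to look at for charge. The bond orders are of Wiberg's kind, in the IAO basis and the charges are IAO charges, at B3LYP-D3(BJ)/def2-SVP. The calculation assigns a charge of 0.08 e on S5 at the transition state of the cyanomethyl member, and a charge of 0.06 e on S5 at the transition state of the methyl member. For the carbon atoms of the new bonds, the two members are about the same in the charge on C3, the charge on C8 and the charge on C6, all at the transition state. As for the position along the path, the transition state is early in both members.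

At the end of the step, the reaction energy in electronic energy between the separate, relaxed molecules of the two sides at ωB97M-V/def2-TZVP//B3LYP-D3(BJ)/def2-SVP in the gas phase for the methyl member, -39.8 kcal/mol, is higher than that for the cyanomethyl member, -47.4 kcal/mol. A second pair of barriers remains for comparison. The barrier in electronic energy above the separated molecules at B3LYP-D3(BJ)/def2-SVP in the gas phase for the methyl member, 5.8 kcal/mol, is higher than that for the cyanomethyl member, 2.4 kcal/mol.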